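Two new bonds have to be made in `CC/[CH:1]=[CH:3]/[CH:2]=[CH2:8].c1cc(C[CH:5]=[O:9])co1>>CC[C@H:1]1[CH:3]=[CH:2][CH2:8][C@H:5](Cc2ccoc2)[O:9]1`: C8-C5 and C1-O9. To pay for them, C3-C1 drops to a single bond, C8-C2 drops to a single bond, C5-O9 drops to a single bond, and C2-C3 rises to a double bond. Reading the drawing as a bench chemist does, C1 carries the ethyl group, C8 is the plain methylene end of the diene, and C5 is the aldehyde carbon, with O9 on it and a furan ring one carbon away. The step drawn here, read from left to right, is a hetero-Diels-Alder reaction of a diene with a heterodienophile. The transition state in the calculation is exo, and its reacting atoms form a ring of six atoms.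

How high is the climb to that saddle point? And which number should a chemist write in the notebook, when one saddle point can be quoted in several ways? What follows is electronic energy at ωB97M-V/def2-TZVP on geometries from B3LYP-D3(BJ)/def2-SVP in the gas phase, with each barrier counted from the separated molecules, wherever nothing else is named. On that footing the step shows a 21.7 kcal/mol barrier at ωB97M-V/def2-TZVP//B3LYP-D3(BJ)/def2-SVP in the gas phase, in electronic energy, above the separated molecules.

Now change the kind of energy and leave the structures alone. With zero-point energy the same saddle point carries a 24.0 kcal/mol barrier at ωB97M-V/def2-TZVP//B3LYP-D3(BJ)/def2-SVP in the gas phase, in electronic energy with zero-point energy, above the separated molecules. Next is enthalpy, where the step shows a 23.0 kcal/mol barrier at ωB97M-V/def2-TZVP//B3LYP-D3(BJ)/def2-SVP in the gas phase, in enthalpy, above the separated molecules. In free energy the calculation arrives at a 37.5 kcal/mol barrier at ωB97M-V/def2-TZVP//B3LYP-D3(BJ)/def2-SVP in the gas phase, in free energy (harmonic, 1 atm), above the separated molecules. A different treatment of the low modes yields a 38.5 kcal/mol barrier at ωB97M-V/def2-TZVP//B3LYP-D3(BJ)/def2-SVP in the gas phase, in free energy (low modes after Grimme, 1 atm), above the separated molecules. A standard state is the reference concentration of dissolved species to which a free energy is referred. On that reference, the harmonic treatment yields a 35.6 kcal/mol barrier at ωB97M-V/def2-TZVP//B3LYP-D3(BJ)/def2-SVP in the gas phase, in free energy (harmonic, 1 M), above the separated molecules. The low-mode treatment yields a 36.6 kcal/mol barrier at ωB97M-V/def2-TZVP//B3LYP-D3(BJ)/def2-SVP in the gas phase, in free energy (low modes after Grimme, 1 M), above the separated molecules. Back at the level of the geometries, going from electronic energy to free energy (low modes after Grimme, 1 M) at B3LYP-D3(BJ)/def2-SVP in the gas phase raises the barrier, counted from the separated molecules, by 14.9 kcal/mol.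

Now keep the geometries and change the method. What do the other levels make of this same saddle point? On the geometries optimised at B3LYP-D3(BJ)/def2-SVP, the saddle point's and those of the minima on both sides, the barrier in electronic energy above the separated molecules in the gas phase comes to 16.6 kcal/mol at B3LYP-D3(BJ)/def2-SVP, 21.2 kcal/mol at ωB97X-D/6-311+G(d,p), 19.7 kcal/mol at ωB97X-D/def2-SVP, 23.2 kcal/mol at ωB97X-D/def2-TZVP and 21.7 kcal/mol at ωB97M-V/def2-TZVP. Each can be set beside the level that made the geometries. On that comparison, going from B3LYP-D3(BJ)/def2-SVP to ωB97X-D/def2-SVP//B3LYP-D3(BJ)/def2-SVP, in electronic energy in the gas phase, raises the barrier, counted from the separated molecules, by 3.1 kcal/mol. Likewise, going from B3LYP-D3(BJ)/def2-SVP to ωB97X-D/6-311+G(d,p)//B3LYP-D3(BJ)/def2-SVP, in electronic energy in the gas phase, raises the barrier, counted from the separated molecules, by 4.6 kcal/mol. Finally, going from B3LYP-D3(BJ)/def2-SVP to ωB97X-D/def2-TZVP//B3LYP-D3(BJ)/def2-SVP, in electronic energy in the gas phase, raises the barrier, counted from the separated molecules, by 6.6 kcal/mol.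

Where does the step lead? The product is `CC[C@H:1]1[CH:3]=[CH:2][CH2:8][C@H:5](Cc2ccoc2)[O:9]1`, whose new ring holds six atoms, O9 among them. The ring closure shows a -24.2 kcal/mol reaction energy at ωB97M-V/def2-TZVP//B3LYP-D3(BJ)/def2-SVP in the gas phase, in electronic energy, between the minima at the two ends of the path. The same closure also shows a -21.4 kcal/mol reaction energy at B3LYP-D3(BJ)/def2-SVP in the gas phase, in electronic energy, between the minima at the two ends of the path.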